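The ring of atoms in which the bonds change is what I look for in `N#CC[N:6]=[N+:3]=[N-:4].CCC[CH:2]=[CH2:8]>>CCC[C@@H:2]1[N:6](CC#N)[N:3]=[N:4][CH2:8]1`. At the saddle point that ring has five atoms: N6, N3 and N4 from the azide, C8 and C2 from the alkene.

Take the azide partner, `N#CC[N:6]=[N+:3]=[N-:4]`, for a start. Its three nitrogens stand in a row. N6 is the end nitrogen that carries the carbon chain, a methylene group with a cyano group on it. N3 is the middle nitrogen, drawn with a formal plus charge. N4 is the free end, drawn with a formal minus charge. The other partner, `[CH2:8]=[CH:2]CCC`, is a plain terminal alkene. C8 is the methylene end of its double bond, and C2 is the carbon that carries the propyl chain.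

Now look at where these atoms end up in the product, `CCC[C@H:2]1[CH2:8][N:4]=[N:3][N:6]1CC#N`. N6 is bonded to C2 and N4 is bonded to C8, so the two ends of the azide row have each taken one carbon of the alkene, and a five-membered ring closes. The new ring reads C2, N6, N3, N4, C8 and back to C2. N6-N3 drops to a single bond, and C2-C8 drops to a single bond. N6 now carries three single bonds, to C2, to N3 and to the cyanomethyl group, and the formal charges of the azide are gone. The propyl chain stays on C2, so in the ring it stands next to N6, and C2 is a stereocentre as drawn. No bond changes in the cyano group or along the propyl chain. Both new bonds belong to the same step. How high is the barrier for it?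

Energies are electronic, at B3LYP-D3(BJ)/def2-SVP; the barrier is counted from the complex of the two partners; each number in a solvent rests on single points at the gas-phase geometries and is set against the gas phase; 0.5 kcal/mol or less counts as about the same. The calculation gives this step a barrier of 16.4 kcal/mol in the gas phase. With the conductor-like model, acetonitrile raises the barrier by 0.2 kcal/mol; toluene raises it by 0.2 kcal/mol: both count as about the same as in the gas phase. With SMD, acetonitrile lowers the barrier by 0.3 kcal/mol; toluene lowers it by 0.5 kcal/mol: both count as about the same as in the gas phase. For toluene SMD leaves the barrier 0.7 kcal/mol below the conductor-like model's, the larger of the two gaps between the models. Charges are IAO charges. The labelled atoms are N6, N3 and N4 of the azide and C2 and C8 of the alkene: N6-C2 and N4-C8 form, N6-N3 and C2-C8 drop to single bonds, and N3-N4 is drawn as a double bond on both sides. At the transition state the labelled atoms bear 0.27 e less charge, signs aside, than at the reactant end of the path. In every 100 steps computed alike whose labelled atoms bear over 0.10 e less charge, signs aside, at the transition state, acetonitrile in the conductor-like model lowers the barrier in 31, raises it in 33 and leaves it about the same in 36: this step belongs to the 36 with about the same barrier; in SMD acetonitrile leaves this step's barrier about the same.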